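`C/[N:2]=[N+:5](\C)[N-:4]C(=O)CC#N.Br[C:7]#[CH:3]>>C[N:2]1[N:5](C)[N:4](C(=O)CC#N)[CH:3]=[C:7]1Br`

`C/[N:2]=[N+:5](\C)[N-:4]C(=O)CC#N.C[C:7]#[CH:3]>>C[N:2]1[N:5](C)[N:4](C(=O)CC#N)[CH:3]=[C:7]1C`

Read from left to right, both reactions drawn here are of one class: each is a 1,3-dipolar cycloaddition of an azimine to an alkyne.

The bromo member and the methyl member share one azimine, a chain of three nitrogen atoms. N2 carries a methyl group and is doubly bonded to N5, which carries another methyl group and a formal positive charge. N4, singly bonded to N5, carries the formal negative charge and an acyl group: a carbonyl carbon joined to a methylene carbon that ends in a cyano group. Each partner is a terminal alkyne, with hydrogen on C3 and a triple bond between C7 and C3. Two bonds form in both reactions: N2-C7 and N4-C3. N2-N5 drops to a single bond, and C7-C3 stands as a double bond in the product. The one group that differs sits on C7, an atom that gains a bond: bromine in the bromo member, a methyl group in the methyl member. Each product is a five-membered ring of N2, N5, N4, C3 and C7, with three adjacent nitrogen atoms, the acyl group on N4, a methyl group on each of N2 and N5, and its member's bromine or methyl group on C7.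

The kind of energy and the medium stay the same throughout: electronic energy, in the gas phase; both members' barriers are counted from the separated molecules; the energies at both levels rest on the geometries optimised at B3LYP-D3(BJ)/def2-SVP; which barrier is the lower is said only for gaps over 1.0 kcal/mol.

The bromo member's barrier stands at 13.4 kcal/mol and the methyl member's at 15.5 kcal/mol at B3LYP/def2-SVP; the bromo member's is the lower by 2.1 kcal/mol.

At B3LYP-D3(BJ)/def2-SVP the barrier is 5.4 kcal/mol for the bromo member and 7.9 kcal/mol for the methyl member; between the two lies a gap of 2.5 kcal/mol, the bromo member being the lower.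

Set against B3LYP/def2-SVP, B3LYP-D3(BJ)/def2-SVP moves the bromo member's barrier by -8.0 kcal/mol and the methyl member's by -7.6 kcal/mol; the gap, the methyl member's barrier less the bromo member's, goes from +2.1 kcal/mol to +2.5 kcal/mol: a move of 0.4 kcal/mol.

Across 354 counted pairs of 297 reactions in this class, a gap moves by 0.4 kcal/mol in the median where a barrier moves by 8.6 kcal/mol (sizes alone), and by 0.8 kcal/mol or less in eight pairs of ten; of the 214 pairs with a called gap at B3LYP/def2-SVP the order is the same at B3LYP-D3(BJ)/def2-SVP for 196, the other way round for 2 and too close to call for 16; the class's count takes in this pair too.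

For a further pair of this class, the gap at B3LYP-D3(BJ)/def2-SVP is estimated as the gap at B3LYP/def2-SVP, plus or minus 0.8 kcal/mol in eight cases of ten; a single barrier is another matter: its median move, 8.6 kcal/mol, is at least twice the gap's, 0.4 kcal/mol; none of these numbers says how accurate either level is.

Here the gap moves by 0.4 kcal/mol, which is within the allowance of 0.8 kcal/mol; the bromo member has the lower barrier at B3LYP/def2-SVP and at B3LYP-D3(BJ)/def2-SVP alike: the order holds.

How often such an estimate holds was counted on some computed cases of the class; for further cases it may hold less often.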